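Notes to self on this step. Start with the ring in which the bonds change, and read it off the drawing: `O=[S@:6]1[CH2:7][C:9](c2c(F)c(F)c(F)c(F)c2F)=[CH:3][CH2:8][O:5]1>>O=[S:6]=[O:5].Fc1c(F)c(F)c([C:9](=[CH2:7])[CH:3]=[CH2:8])c(F)c1F`. Walking round from sulfur, the ring runs S6, C7, C9, C3, C8, O5, and O5 is bonded back to S6. That makes a six-membered ring in the starting molecule, with sulfur and oxygen as neighbours in it. As drawn, from left to right, this step is a retro-hetero-Diels-Alder loss of sulfur dioxide from a sultine to a diene.

So one molecule, `O=[S@]1CC(c2c(F)c(F)c(F)c(F)c2F)=CCO1`, stands on the left of the arrow, and two stand on the right: sulfur dioxide, `O=S=O`, and the diene, `C=CC(=C)c1c(F)c(F)c(F)c(F)c1F`.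

Now the atoms one at a time. S6 carries one oxygen outside the ring, unlabelled, joined by a double bond, and that double bond is drawn on both sides of the arrow. C7 is a methylene between S6 and C9. C9 bears the pentafluorophenyl group and is doubly bonded to C3. C3 carries one hydrogen and is bonded to C8. C8 is a methylene between C3 and O5. O5 sits between C8 and S6 and carries nothing else.

What changes? Two bonds break, C7-S6 and C8-O5, and no new bond appears between atoms that were apart in the reactant. Those two breaks cut the ring at both sides of the sulfur-oxygen pair. S6 and O5 stay joined and leave as sulfur dioxide, and O5-S6 rises to a double bond. The other four ring atoms stay joined as a chain, C7, C9, C3, C8. In that chain, C7-C9 rises to a double bond, C3-C8 rises to a double bond, and C9-C3 drops to a single bond. The one carbon-carbon double bond of the ring is thus replaced by two, one at each end of the chain.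

As for what sits on the reacting atoms in the diene: C7 and C8 are its two methylene ends, C3 keeps its hydrogen, and C9 is the inner carbon that holds the pentafluorophenyl group. That aryl ring has a fluorine on each of its five remaining carbons, including both carbons next to the one bonded to C9. At the saddle point the reacting atoms form a ring of six atoms, and the shape is exo.

At B3LYP-D3(BJ)/def2-SVP in the gas phase: electronic energies, counted from the minimum at the reactant end of the path; a bond's progress is the share made of its change in Wiberg bond order between the path's two ends. The barrier comes to 19.4 kcal/mol, the reaction energy to +6.6 kcal/mol. At the saddle point C7-S6 measures 2.29 Å (bond order 0.41) and C8-O5 measures 1.99 Å (bond order 0.38). The 63 steps of its class, computed alike, have a median of 56% for how far the two breaking bonds have come at the saddle point, and eight of ten lie between 52% and 57%; here it is 55% on the mean: this step lies inside that span. These steps split at their median reaction energy, +7.4 kcal/mol: the less uphill half has its saddle points at a median of 54%, the other half at 56%: in this class the bonds have come less far at the saddle points of the less uphill steps; this step is of the less uphill half. Beside two other classes computed alike, from the most downhill on, each with its median reaction energy and the median of how far the bonds have come at its saddle points: a 1,3-dipolar cycloaddition of a diazo compound to an alkyne, 248 steps: -44.2 kcal/mol, 26%; a loss of carbon dioxide from a beta-lactone ([2+2] cycloreversion to an alkene), 167 steps: -14.9 kcal/mol, 59%; this step's class, 63 steps: +7.4 kcal/mol, 56%. Within 4 points of the median of this step's class: there lie eight of ten or more of its steps, and so much a next step of the class has to allow for; less far the less uphill that next step is.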